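`CN(C)C(=O)c1cccc[c:6]1[O:4][C:7](C)=[S:3]`

I start with what must change. C6-S3 has to form and C6-O4 has to break. One bond made, one bond lost. I write the whole step down: `CN(C)C(=O)c1cccc[c:6]1[O:4][C:7](C)=[S:3]>>CN(C)C(=O)c1cccc[c:6]1[S:3][C:7](C)=[O:4]`. The step drawn here, read from left to right, is a 1,3 shift of an aryl group from oxygen to sulfur in O-aryl thiono compounds.

Left side. C6 is a carbon of a benzene ring, one of six ring carbons. C6 carries O4. The ring carbon beside C6 carries the dimethylamide group. O4 is joined to C7. C7 carries a methyl group and has a double bond to S3. On this side the aryl group sits on O4.

Right side. C6 carries S3. S3 is joined to C7. C7 still has its methyl group and now has a double bond to O4. On this side the aryl group sits on S3.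

I compare the two drawings. C7 is bonded to both O4 and S3 on both sides of the arrow. What differs at C7 is the kind of bond: O4-C7 rises to a double bond, and C7-S3 drops to a single bond. The ring and the dimethylamide group are drawn alike on both sides. The ring carbon C6 trades O4 for S3. C7 remains the partner of both. I commit to that reading of the drawing and move on.

Now I need the calculation, and I set my terms. Unless the sentence names something else, read every energy as electronic energy at B3LYP-D3(BJ)/def2-SVP in the gas phase and every barrier as measured from the minimum at the reactant end of the path. For the bonds, bond orders are Wiberg bond orders in the IAO basis.

Where does the transition state lie? The transition state lies at 48% of the stretch of the path in which the bonds change. How far have the bond changes come there? Judged by how far the bond changes have come at the transition state, 53% on average (under 40% early, over 60% late), the transition state is central; the per cent of the stretch says where it lies on the way, which is another measure.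

I turn to C6 and its two partners in this change, S3 and O4. Once 49% of the stretch of the path in which the bonds change lies behind, the electronic energy at B3LYP-D3(BJ)/def2-SVP in the gas phase has come to 41.4 kcal/mol above the minimum at the reactant end of the path; C6-S3 measures 2.30 Å (bond order 0.55), C6-O4 measures 1.89 Å (0.41).

How high is the barrier of this step? I write down a barrier of 41.4 kcal/mol in electronic energy above the minimum at the reactant end of the path at B3LYP-D3(BJ)/def2-SVP in the gas phase. Beside it stands a barrier of 43.5 kcal/mol in electronic energy above the minimum at the reactant end of the path at ωB97M-V/def2-TZVP//B3LYP-D3(BJ)/def2-SVP in the gas phase. The path has a single stage.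

What do C6-S3 and C6-O4 look like further along? Once 98% of the stretch of the path in which the bonds change lies behind, the electronic energy at B3LYP-D3(BJ)/def2-SVP in the gas phase has come to 12.5 kcal/mol above the minimum at the reactant end of the path; C6-S3 measures 1.96 Å (bond order 0.95), C6-O4 measures 2.31 Å (0.03). From the point at 98% of that stretch the energy has 23.9 kcal/mol yet to fall to the minimum at the product end of the path. The calculation gives a reaction energy that comes to -11.4 kcal/mol in electronic energy between the minima at the two ends of the path at B3LYP-D3(BJ)/def2-SVP in the gas phase.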